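`C[N+:1](=[CH2:8])[CH-:9][C:4]1=[C:5]([CH3:7])CCC1`

Two bonds to hydrogen are at stake in this step, H7-C8, which has to be made, and H7-C7, which has to be broken: `C[N+:1](=[CH2:8])[CH-:9][C:4]1=[C:5]([CH3:7])CCC1>>C[N:1]([CH3:8])/[CH:9]=[C:4]1/CCC[C:5]1=[CH2:7]`. The step drawn here, read from left to right, is a [1,6] shift of hydrogen from a methyl group, cis to the dipole on the far carbon of the vinyl group, to the methylene end of a vinyl azomethine ylide, giving an N-methyl-1-aminodiene. The reactant, `[CH2:8]=[N+:1](C)[CH-:9][C:4]1=[C:5]([CH3:7])CCC1`, is drawn with a positive formal charge on N1 and a negative formal charge on C9, and N1 is doubly bonded to C8. Its carbocycle has five ring atoms and contains one double bond. That double bond is C5-C4, and C9 is attached to C4. The methyl carbon C7 stands on C5 and holds H7 alongside two further hydrogens. The other reacting carbon, C8, is a methylene end with two hydrogens of its own. The product, `[CH2:7]=[C:5]1CCC/[C:4]1=[CH:9]/[N:1](C)[CH3:8]`, has the former H7 bonded to C8, which has become a methyl group on N1, while C7 has become a terminal methylene carbon. N1-C8 drops to a single bond, and N1 carries no formal charge. C4-C9 rises to a double bond, and C9 carries no formal charge either. C5-C4 drops to a single bond, and C7-C5 rises to a double bond. Both of the product's carbon-carbon double bonds lie outside the ring, and they are joined through C4-C5. The drawing fixes the geometry at C4-C9, with N1 on the same side of that double bond as C5. In this class one molecule becomes another; geometries, harmonic frequencies and energies are all computed at B3LYP-D3(BJ)/def2-SVP in the gas phase; a reaction energy here is the product side's energy less the reactant side's, taken between the reactant and the product, each at its lowest located minimum. The correction of this step is +0.9 kcal/mol: its reaction energy is -19.6 kcal/mol in electronic energy and -18.7 kcal/mol with zero-point energy. Zero-point energy is what vibrations hold even at absolute zero, and the correction is its change from the reactant side to the product side; no molecule is gained or lost here, so the correction reflects stiffer or softer vibrations, not more or fewer of them. Across all classes, over 17,607 computed steps in which one molecule becomes another (none larger than 26 non-hydrogen atoms), the middle one of the corrections is 0.0 kcal/mol; four in five stay between -0.9 kcal/mol and +1.9 kcal/mol; so the rule by the count of molecules reads, for a step of no known class: its electronic reaction energy unchanged, with 1.9 kcal/mol as the margin. For the 127 steps counted in this class alone the correction has a median of +1.0 kcal/mol and spans +0.6 kcal/mol to +1.6 kcal/mol in four cases of five; this step's own correction lies inside that range. The class's rule gives a further step's reaction energy with zero-point energy as its electronic reaction energy plus 1.0 kcal/mol, and its margin is 0.6 kcal/mol (how far that range reaches from its median: at least four in five of the counted steps stay within that margin); the two margins come from how far the corrections scatter; the error of the level itself is in neither; this class's margin exceeds half of its median correction (0.6 kcal/mol against 1.0 kcal/mol): four in five counted steps are corrected the same way, by anything from +0.6 kcal/mol to +1.6 kcal/mol, so the class's rule gives the sign rather than the amount. Here the rule by the count of molecules leaves -19.6 kcal/mol as it stands, and the calculation gives -18.7 kcal/mol: a gap of 0.9 kcal/mol, inside that rule's margin of 1.9 kcal/mol. By the class's rule the estimate is -19.6 kcal/mol plus 1.0 kcal/mol, or -18.6 kcal/mol: a gap of 0.1 kcal/mol to the computed -18.7 kcal/mol, inside that rule's margin of 0.6 kcal/mol; on this step the class's rule is the closer of the two.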